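`C[C:3]1=[CH:1][C@H:8](c2ccccc2)[N:2]=[N:9][CH2:4]1`

A phenyl group on C8 and a methyl group on C3 are the two substituents of the ring in `C[C:3]1=[CH:1][C@H:8](c2ccccc2)[N:2]=[N:9][CH2:4]1>>C[C:3](/[CH:1]=[CH:8]\c1ccccc1)=[CH2:4].[N:2]#[N:9]`. As drawn, from left to right, this step is a retro-Diels-Alder loss of dinitrogen from a 3,6-dihydropyridazine to a diene.

What does the ring of the reactant hold? It has six members, in the order C3, C1, C8, N2, N9, C4, and C4 closes it by its bond to C3. Two double bonds are drawn in it: C1-C3 joins two carbons, and N9-N2 joins the two nitrogens.

What sits on each ring carbon? C8 bears the phenyl group and one hydrogen, and it is the one stereocentre of the molecule. Its neighbours are C1 and N2. C1 bears one hydrogen. C3 bears the methyl group and no hydrogen. C4 bears two hydrogens, and its neighbours are C3 and N9.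

Which bonds break? Two bonds break, C8-N2 and C4-N9. Each joins a ring carbon to a nitrogen, and these two bonds are all that tie the nitrogen pair to the carbon skeleton. The ring opens, and the nitrogen pair departs as a molecule of its own.

What do the atoms of the broken bonds become? C3-C4 rises to a double bond, and C4 is now a methylene end of an open chain. C8-C1 rises to a double bond, drawn cis, with the phenyl group on C8 and C3 on C1 on the same side. C8 is no longer a stereocentre. C1-C3 drops to a single bond, and it joins the two double bonds of the chain. N9-N2 rises to a triple bond, and each nitrogen bears nothing else.

Both barriers count from the reactant at its lowest located minimum, at B3LYP-D3(BJ)/def2-SVP, with geometries and harmonic frequencies of that level, as an ideal gas at 298.15 K and 1 atm; in this class one molecule passes through the saddle point. A Gibbs free energy of activation adds to the electronic barrier the changes in zero-point energy, thermal enthalpy and, times minus the temperature, entropy. In electronic energy 10.3 kcal/mol, in free energy 8.5 kcal/mol: this reaction's correction comes to -1.8 kcal/mol. The entropy term alone comes to -0.1 kcal/mol: a single molecule keeps its translation and nearly all its rotation on the way to the saddle point. Four in five of 337 counted reactions of the class show a correction from -2.3 kcal/mol to -1.3 kcal/mol, median -1.9 kcal/mol; here it lies inside that range. What to try on a further reaction of the class: take off 1.9 kcal/mol, allow a margin of 0.6 kcal/mol; at least four cases in five stayed inside that. Here: 8.4 kcal/mol with the median correction, 8.5 kcal/mol by the calculation: 0.1 kcal/mol apart, inside the margin.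

How often such an estimate holds was counted on some computed cases of the class; for further cases it may hold less often.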